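The bonds to be made and broken are those of the reaction as drawn: `COC(=O)C[c:9]1[n:2][n:7][cH:8][n:3][n:1]1.C[C:6]#[CH:10]>>COC(=O)C[C@:9]12[N:2]=[N:7][C@H:8]([N:3]=[N:1]1)[CH:10]=[C:6]2C`. As drawn, from left to right, this step is a Diels-Alder reaction of an azine with an alkyne. C9-C6 and C8-C10 are the two new bonds on the product side, and every atom of both reactants stays in the one product. On the left stand two molecules. The first, `COC(=O)C[c:9]1[n:2][n:7][cH:8][n:3][n:1]1`, is a six-membered ring of four nitrogens and two carbons, read round as C9, N2, N7, C8, N3, N1; C9 bears a methylene group that leads on to a methyl ester, and C8 bears a hydrogen. The second, `[CH:10]#[C:6]C`, is propyne: C6 carries the methyl group, C10 the terminal hydrogen, and C6-C10 is the triple bond. On the right stands `COC(=O)C[C@:9]12[N:1]=[N:3][C@H:8]([CH:10]=[C:6]1C)[N:7]=[N:2]2`, a bicycle with C9 and C8 as bridgeheads, linked by three bridges of two atoms each: N2 and N7, N1 and N3, C6 and C10. N2-N7 and N1-N3 are drawn there as double bonds, and C6-C10 is drawn as a double bond, with the methyl group on C6, the neighbour of C9. C9-N1, C9-N2, N3-C8 and N7-C8 each drop to a single bond. One set of geometries, optimised at B3LYP-D3(BJ)/def2-SVP, serves both levels; by reaction energy is meant the difference between the separate, relaxed molecules of the two sides; the energies are electronic, in the gas phase. For this step the calculation gives a reaction energy of -36.3 kcal/mol at M06-2X/def2-TZVP and of -39.2 kcal/mol at ωB97M-V/def2-TZVP: a shift of -2.9 kcal/mol. Within the class, over 182 counted steps, the shift has its median at -3.1 kcal/mol; -4.0 kcal/mol to -2.2 kcal/mol holds eight of ten; among those counted, this step lies inside that span. As to a further step of the class, the class's rule gives that step's reaction energy at ωB97M-V/def2-TZVP as the one at M06-2X/def2-TZVP less 3.1 kcal/mol, usually to within 0.9 kcal/mol (how far that span reaches from its median); the margin tells how well the one level can stand in for the other in this class, not how accurate either is. For this step the rule yields -36.3 kcal/mol less 3.1 kcal/mol, that is -39.4 kcal/mol, against -39.2 kcal/mol at ωB97M-V/def2-TZVP; the two values lie 0.2 kcal/mol apart, inside the margin; the rule aside, 2.9 kcal/mol separates the value at M06-2X/def2-TZVP from the value at ωB97M-V/def2-TZVP.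

How often such an estimate holds was counted on some computed cases of the class; for further cases it may hold less often.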